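A: Start with the drawn reactant, `CO[c:9]1[n:6][cH:5][nH:7][cH:1]1`. It is a five-membered ring with two nitrogens. C9 carries the methoxy group and sits between N6 and C1. C1 carries H1 and is bonded to N7, which bears its own hydrogen. C5 lies between the two nitrogens.

B: And the product?

A: `CO[C@H:9]1[N:6]=[CH:5][NH+:7]=[C-:1]1`. The former H1 now stands on C9, beside the methoxy group. C1 is drawn with a negative charge and N7 with a positive one. So C1-H1 breaks and C9-H1 forms. C1, C9 and H1 make a ring of three atoms at the transition state.

B: What would one expect from the drawings alone?

A: The forecaster reasoned that the product gives up the cyclic conjugation of the ring and separates charge as well. It therefore expected a very unfavourable destination. The forecaster held that a hydrogen shift between neighbouring carbons is costly in itself, so the barrier should stand above even that product.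

B: And the place of the transition state?

A: The forecaster argued that such a costly step should have a transition state like the product, with the hydrogen largely handed over. It expected the old bond to stretch while the new one is still long, so that the breaking would run ahead of the forming. The forecaster pictured a single passage without any intermediate.

B: Before any numbers, the conventions.

A: For what follows, energies are given in electronic energy at B3LYP-D3(BJ)/def2-SVP in the gas phase, unless something else is named, and a barrier is counted from the minimum at the reactant end of the path. Also, the charges are IAO charges and the bond orders are of Wiberg's kind, in the IAO basis.

B: Then go to the top of the path. Where does H1 stand between its two carbons there?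

A: At this level, at 56% of the stretch of the path in which the bonds change the energy at B3LYP-D3(BJ)/def2-SVP is 68.9 kcal/mol, with C9-H1 at 1.25 Å (bond order 0.55), C1-H1 at 1.46 Å (0.33).

B: So that is the saddle point. How high is the climb, and what does a second level make of it?

A: The calculation gives a 68.9 kcal/mol barrier in electronic energy above the minimum at the reactant end of the path at B3LYP-D3(BJ)/def2-SVP in the gas phase and a 64.1 kcal/mol barrier in electronic energy above the minimum at the reactant end of the path at ωB97M-V/def2-TZVP//B3LYP-D3(BJ)/def2-SVP in the gas phase. On the height, the blind forecast of 78.0 kcal/mol for the barrier in electronic energy above the minimum at the reactant end of the path at B3LYP-D3(BJ)/def2-SVP in the gas phase came out 9.1 kcal/mol too high.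

B: On the position?

A: Here the blind forecast that the transition state would be late holds: the transition state is late.

B: Which of the two bonds to H1 moves ahead of the other?

A: On the sequence, the forecast that C1-H1 would change before C9-H1 along the path stays open: the calculation does not settle it.

B: Now look toward the product end. What is left of the old bond, and where is the energy?

A: The model finds that at 97% of the stretch of the path in which the bonds change the energy at B3LYP-D3(BJ)/def2-SVP is 63.6 kcal/mol, with C9-H1 at 1.14 Å (bond order 0.82), C1-H1 at 1.90 Å (0.07).

B: Does anything interrupt the passage between the two ends?

A: On the shape of the path, the blind forecast that the path would run in one stage holds: the path runs in one stage.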